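How close can one come to the barrier and the transition state of this step just by looking at the two structures?

Let us begin with what the forecaster could see, and what it could not. It had the structures, the bonds that change, the level of theory and the medium, and it had no number of the calculation. The reaction in front of it was `N#Cc1cccc([C:4]#[N+:8][O-:3])c1.CC(=O)[C:5]#[CH:9]>>CC(=O)[c:5]1[o:3][n:8][c:4](-c2cccc(C#N)c2)[cH:9]1`. The step drawn here, read from left to right, is a 1,3-dipolar cycloaddition of a nitrile oxide to an alkyne. Partner A is `N#Cc1cccc([C:4]#[N+:8][O-:3])c1`, which bears O3, C4 and N8, and partner B is `[CH:9]#[C:5]C(C)=O`, which bears C5 and C9.

You can follow the same steps yourself: look at the drawing, name the atoms, and ask which of them must meet. In partner A, C4 carries the aryl ring with its cyano group and is triple-bonded to N8, and N8 carries O3. N8 bears the positive formal charge and O3 the negative one. Partner B is a triple bond between C5 and C9, with the acetyl group on C5 and a hydrogen on C9. The bonds C4-C9 and O3-C5 form. The product holds a five-membered ring made of O3, N8, C4, C9 and C5. The acetyl group ends up on C5, next to O3, and the aryl ring ends up on C4, next to N8.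

From these structures the forecaster reasoned that the ketone on C5 should pull electron density out of the triple bond. It mistook C9 for the nucleophilic end of partner B, though the ketone makes C9 the electrophilic end, and reasoned that C4 should be the electrophilic end of partner A. From that mistaken premise about C9, the forecaster expected the main interaction to run between the empty orbital of partner A at C4 and the filled orbital of partner B at C9. The forecaster thought the cyano group should sharpen the electrophilic character of C4. It expected C4-C9 to be clearly more advanced than O3-C5 at the transition state. It expected O3-C5 to be still long and weakly joined there. The forecaster judged that two linear partners should add easily. It also assumed that closing the ring would release a great deal of energy and that the ketone would narrow the orbital gap. It expected a reactant-like geometry and an early transition state. The forecaster inferred a figure for the barrier and a length for each forming bond from this reasoning.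

Now we go through the calculation one item at a time, starting at the saddle point. The optimised structure there has a single imaginary frequency of 415i cm-1, and the path runs in one stage. The carbon-carbon contact stands at a C4-C9 distance of 2.16 Å at the transition state, and the forecast of 2.18 Å for C4-C9 is 0.02 Å longer than the calculated value and counts as a hit. For the other new bond the saddle point has an O3-C5 distance of 2.45 Å. The forecast of 2.45 Å for O3-C5 is exactly the calculated value and counts as a hit. The product end of the path has a C4-C9 distance of 1.43 Å at the product end of the path and an O3-C5 distance of 1.35 Å.

How far have the bonds come at the saddle point? The bond orders are of Wiberg's kind, in the IAO basis and the charges are IAO charges, at B3LYP-D3(BJ)/def2-SVP. The two forming bonds show a bond order of 0.29 for C4-C9 at the transition state and a bond order of 0.16 for O3-C5. The bonds inside the partners stand at a bond order of 1.45 for N8-O3, a bond order of 2.07 for C4-N8 and a bond order of 2.58 for C9-C5. Measured against the whole path, C4-C9 stands at 23% of its change in bond order, and O3-C5 stands at 14% of its change in bond order. Along the path O3-C5 lags behind C4-C9. The two forming bonds have made 19% of their change in bond order on average at the transition state. As to where the saddle point lies on the path, the blind forecast that the transition state would be early holds: the saddle point is early.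

Energies come next. Energies are given in electronic energy at ωB97M-V/def2-TZVP//B3LYP-D3(BJ)/def2-SVP in the gas phase and a barrier is counted from the separated molecules, unless something else is named. Across the whole step, from the two molecules to the ring, the calculation finds a reaction energy that comes to -88.9 kcal/mol in electronic energy between the separate, relaxed molecules of the two sides at ωB97M-V/def2-TZVP//B3LYP-D3(BJ)/def2-SVP in the gas phase. Bringing the two partners to their saddle-point geometries has a price, and the electronic distortion energy of partner A at B3LYP-D3(BJ)/def2-SVP in the gas phase, 15.3 kcal/mol, is larger than that of partner B, 5.0 kcal/mol. Against that price stands an electronic interaction energy of -12.9 kcal/mol between the two distorted partners at the transition state at B3LYP-D3(BJ)/def2-SVP in the gas phase. The 15.3 kcal/mol of electronic energy to distort partner A, the 5.0 kcal/mol of electronic energy to distort partner B and the electronic interaction energy of -12.9 kcal/mol between them add up to the barrier of 7.4 kcal/mol in electronic energy above the separated molecules at B3LYP-D3(BJ)/def2-SVP in the gas phase. The climb asked about at the start comes out as a 12.1 kcal/mol barrier in electronic energy above the separated molecules at ωB97M-V/def2-TZVP//B3LYP-D3(BJ)/def2-SVP in the gas phase. The blind forecast of 11.5 kcal/mol for the barrier in electronic energy above the separated molecules at ωB97M-V/def2-TZVP//B3LYP-D3(BJ)/def2-SVP in the gas phase lies 0.6 kcal/mol under the calculated value and counts as a hit.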